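Student: How high is the barrier for swapping the cyano group and a hydroxyl group between two neighbouring carbons, and can I say something before running the molecule?

What can be said about this barrier before anything is computed for this molecule? Start with the drawings. The reactant is `C[C:7](O)([OH:6])[C@H:9](C)[C:4]#N` and the product is `C[C@@:7](O)([C:4]#N)[C@@H:9](C)[OH:6]`. In the reactant C7 carries two hydroxyl groups, one of them with O6, and a methyl group. Its neighbour C9 carries a methyl group, a hydrogen and the cyano carbon C4. In the product the places are exchanged: C4 now stands on C7, and O6 stands on C9. So four bonds are involved. C7-C4 forms and C9-O6 forms, while C9-C4 breaks and C7-O6 breaks. The bond between C7 and C9 is drawn single on both sides. The reacting atoms C7, C4, C9 and O6 form a ring of four atoms at the transition state.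

Which reactions with the same bond changes can serve as a reference?

What makes these reactions one class: C7-C4 and C9-O6 form, and C9-C4 and C7-O6 break; one reactant molecule; the RGD1 data set, computed anew at B3LYP-D3(BJ)/def2-SVP. Nothing else is shared by rule. The numbers of the class are counted over the 57 reactions of this class from the RGD1 data set that we have computed anew, each with a path of our own that joins its two ends.

Before the energies come in, note the convention: the level is ωB97M-V/def2-TZVP//B3LYP-D3(BJ)/def2-SVP in the gas phase and the energies are given in electronic energy, unless something else is named; a barrier is counted from the minimum at the reactant end of the path. The anchor is a median barrier of the class of 86.7 kcal/mol in electronic energy above the minimum at the reactant end of the path. How wide is the spread around it? At one end stands a 10th-percentile barrier of the class of 81.9 kcal/mol. At the other end stands a 90th-percentile barrier of the class of 93.4 kcal/mol.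

Now to our molecule. What does the card say when this reaction itself is kept out of the count? Here the class card's estimate of 86.6 kcal/mol for the barrier in electronic energy above the minimum at the reactant end of the path at ωB97M-V/def2-TZVP//B3LYP-D3(BJ)/def2-SVP in the gas phase, made without this reaction, came out 3.7 kcal/mol too low. How good is such an estimate over the reactions counted? The test yields a mean absolute error of 4.1 kcal/mol for the card's own estimate of the barrier in electronic energy (the median of the other members), each member left out in turn.

The number that the estimate was held against belongs to this molecule alone. Its own path shows a barrier of 90.3 kcal/mol in electronic energy above the minimum at the reactant end of the path at ωB97M-V/def2-TZVP//B3LYP-D3(BJ)/def2-SVP in the gas phase. And where does the product end lie? The two minima give a reaction energy of 8.9 kcal/mol in electronic energy between the minima at the two ends of the path at ωB97M-V/def2-TZVP//B3LYP-D3(BJ)/def2-SVP in the gas phase.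

The same game can be played with the geometry of the four-atom ring. What do the lengths look like at this reaction's saddle point? The optimised structure has lengths of 2.60 Å for C7-C4 and 1.71 Å for C9-O6 and 2.42 Å for C9-C4 and 1.81 Å for C7-O6 at the transition state. Now the card, bond by bond. For the new carbon-carbon bond, the class card's estimate of 2.15 Å for C7-C4 at the transition state, made without this reaction, came out 0.45 Å too short. For the new carbon-oxygen bond, the class card's estimate of 2.39 Å for C9-O6 at the transition state, made without this reaction, came out 0.68 Å too long. For the cyano carbon's old bond, the class card's estimate of 2.23 Å for C9-C4 at the transition state, made without this reaction, came out 0.19 Å too short. For the old carbon-oxygen bond, the class card's estimate of 2.18 Å for C7-O6 at the transition state, made without this reaction, came out 0.37 Å too long.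

Lengths alone leave open how far the four bonds have changed. For that question, the bond orders are of Wiberg's kind, in the IAO basis, at B3LYP-D3(BJ)/def2-SVP. On the cyano side, at the transition state, C9-C4 is further along than C7-C4. On the oxygen side, C9-O6 and C7-O6 are about equally far along at the transition state. Comparing the two migrating groups, C9-C4 is further along than C9-O6 at the transition state. As for the place of the summit along the path, the saddle point is central.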